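Follow the step `CC[CH2:9][C:7]1([N+:5](C)(C)[O-:4])CCC1>>CC[CH:9]=[C:7]1CCC1.C[N:5](C)[OH:4]` along its path from the reactant end to the product end, and state where its transition state lies and how the bonds that change relate to one another.

The reacting centre of `CC[CH2:9][C:7]1([N+:5](C)(C)[O-:4])CCC1` is C7, a carbon that carries no hydrogen. It is bonded to the nitrogen N5, to C9 and to two methylene groups. The carbon ring of the reactant has four members, and a ring of that size also stands in `CC[CH:9]=[C:7]1CCC1`. N5 bears two methyl groups and the oxygen O4, with a formal positive charge on N5 and a formal negative charge on O4. C9, the carbon next to C7, bears an ethyl group, a plain hydrogen and the hydrogen H9.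

Reading across the arrow, H9-O4 forms, H9-C9 breaks and C7-N5 breaks. C9-C7 rises to a double bond. H9 thus moves from C9 to O4, and the nitrogen and oxygen leave the carbon skeleton as `CN(C)O`, still bonded to each other and with both methyl groups in place. The ethyl group stays on C9.

As drawn, from left to right, this step is a Cope elimination.

The path runs in one stage. By bond order is meant the Wiberg bond order in the IAO basis. Unless something else is named, an energy here is an electronic energy at B3LYP-D3(BJ)/def2-SVP in the gas phase and a barrier is counted from the minimum at the reactant end of the path.

The bonds to watch are H9-O4, H9-C9 and C7-N5: once 2% of the stretch of the path in which the bonds change lies behind, the electronic energy at B3LYP-D3(BJ)/def2-SVP in the gas phase has come to 5.5 kcal/mol above the minimum at the reactant end of the path; H9-O4 measures 1.97 Å (bond order 0.04), H9-C9 measures 1.10 Å (0.89), C7-N5 measures 1.65 Å (0.79).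

Where does the transition state lie? 58% of the stretch of the path in which the bonds change lies before the transition state. Judged by how far the bond changes have come at the transition state, 50% on average (under 40% early, over 60% late), the transition state is central; the per cent of the stretch says where it lies on the way, which is another measure.

How high is the barrier to that saddle point? The calculation gives a 16.4 kcal/mol barrier at B3LYP-D3(BJ)/def2-SVP in the gas phase, in electronic energy, above the minimum at the reactant end of the path. Beside it stands a 27.0 kcal/mol barrier at ωB97M-V/def2-TZVP//B3LYP-D3(BJ)/def2-SVP in the gas phase, in electronic energy, above the minimum at the reactant end of the path.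

Do H9-C9 and H9-O4 change together or one after the other? Along the path H9-C9 and H9-O4 change together. H9-C9 and H9-O4 are about equally far along at the transition state.

And where on the stretch does C7-N5 stand? C7-N5 is half changed at 53% of the stretch of the path in which the bonds change.

Look again at H9-O4, H9-C9 and C7-N5: once 75% of the stretch of the path in which the bonds change lies behind, the electronic energy at B3LYP-D3(BJ)/def2-SVP in the gas phase has come to 7.9 kcal/mol above the minimum at the reactant end of the path; H9-O4 measures 1.01 Å (bond order 0.72), H9-C9 measures 1.71 Å (0.13), C7-N5 measures 2.31 Å (0.15).

At 75% of that stretch the path is not yet at its end: the energy there lies 16.9 kcal/mol above the minimum at the product end of the path. The step as a whole has a reaction energy of -9.0 kcal/mol at B3LYP-D3(BJ)/def2-SVP in the gas phase, in electronic energy, between the minima at the two ends of the path.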